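`C/[CH:7]=[CH:8]/[CH-:4][N+:9]#[C:1]c1ccc([N+](=O)[O-])cc1>>C[C@@H:7]1[CH:8]=[CH:4][N:9]=[C:1]1c1ccc([N+](=O)[O-])cc1`

`C/[CH:7]=[CH:8]/[CH-:4][N+:9]#[C:1]C(F)(F)F>>C[C@H:7]1[CH:8]=[CH:4][N:9]=[C:1]1C(F)(F)F`

The two reactions drawn here belong to one class: read from left to right, each is a 1,5-electrocyclisation of a C-vinyl nitrile ylide.

One swap separates the two reactants: the group on C1, a 4-nitrophenyl group in the 4-nitrophenyl member and a trifluoromethyl group in the trifluoromethyl member. The rest of the open chain is drawn alike, running C7, C8, C4, N9, C1. C7 carries a methyl group and a hydrogen and is double-bonded to C8. C8 is singly bonded to C4, a carbon with one hydrogen and a formal minus charge. C4 is bonded to N9, which has a formal plus charge, and N9 is triple-bonded to C1.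

As drawn, both reactions do the same thing: C1-C7 forms, joining the two ends of the chain, and no bond breaks. C8-C7 drops to a single bond and C4-C8 rises to a double bond. C1-N9 is drawn triple on the left and double on the right. The formal charges on C4 and N9 are gone on the right.

The changed group stands directly on C1, an atom that gains a bond. In the 4-nitrophenyl member, C1 is attached to a benzene ring through one ring carbon, and the nitro group sits at the ring position opposite that carbon. In the trifluoromethyl member, C1 is attached to a carbon bearing three fluorines. Neither group has a bond that changes in the drawing.

Each product holds a five-membered ring with one nitrogen. There, C7 is a saturated carbon that keeps its methyl group and hydrogen, and C1 keeps its group.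

Either member's barrier starts from the reactant at its lowest located minimum; the numbers compared are barriers at B3LYP-D3(BJ)/def2-SVP in the gas phase; the geometries come from B3LYP-D3(BJ)/def2-SVP for both kinds of energy, the harmonic frequencies from the same level; a gap is called only where it is larger than 1.0 kcal/mol; 298.15 K and 1 atm, ideal gas, are the conditions of the free energies.

In electronic energy, the 4-nitrophenyl member has a barrier of 12.5 kcal/mol and the trifluoromethyl member one of 13.8 kcal/mol; between the two lies a gap of 1.3 kcal/mol, the 4-nitrophenyl member being the lower.

In free energy one finds a barrier of 14.4 kcal/mol for the 4-nitrophenyl member and of 14.4 kcal/mol for the trifluoromethyl member; to the tenth there is no gap: too close to call.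

With the change of the kind of energy the 4-nitrophenyl member's barrier moves by +1.9 kcal/mol and the trifluoromethyl member's by +0.6 kcal/mol: the gap (the trifluoromethyl member's barrier less the 4-nitrophenyl member's) goes from +1.3 kcal/mol to 0.0 kcal/mol and so moves by 1.3 kcal/mol.

Among 117 counted pairs that 104 reactions of the class form, barriers move by 0.8 kcal/mol in the median, gaps by 0.4 kcal/mol, each taken without its sign; in eight of ten pairs the gap moves by 1.2 kcal/mol at most; the order that is called in electronic energy, in 58 pairs, stands in free energy in 43, is turned round in 1 and is too close to call in 14; the count takes in this pair too.

When a further pair of the class is taken up, the gap in free energy is estimated as the gap in electronic energy, plus or minus 1.2 kcal/mol in eight cases of ten; a barrier by itself moves by 0.8 kcal/mol in the median, at least twice as far as a gap (0.4 kcal/mol); none of these numbers says how accurate the harmonic treatment is.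

Here the gap moves by 1.3 kcal/mol, which is beyond the allowance of 1.2 kcal/mol; the order of the two is called in electronic energy and too close to call in free energy.

How often such an estimate holds was counted on some computed cases of the class; for further cases it may hold less often.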